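In `C/[CH:7]=[N+:2](/C)[O-:6].C/[CH:8]=[CH:3]\C1OCCO1>>C[C@@H:7]1[N:2](C)[O:6][C@H:3](C2OCCO2)[C@@H:8]1C`, C7 carries a methyl group and a hydrogen and is double-bonded to N2, which bears another methyl group and O6, the atom with the formal negative charge. Across the alkene, C8 carries a methyl group and C3 carries the cyclic acetal group, a five-membered ring with two oxygen atoms. The bonds that form are C7-C8 and O6-C3, while C7-N2 and C8-C3 each drop to a single bond. The drawn product holds a new five-membered ring with a nitrogen and an oxygen atom side by side. The step drawn here, read from left to right, is a 1,3-dipolar cycloaddition of a nitrone to an alkene. The transition state in the calculation is the exo one, and its reacting atoms form a ring of five atoms.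

The forecaster reasoned that both partners are unactivated and the frontier orbital gap moderate. It expected a further penalty from the cis substituents on the alkene. The forecaster reasoned that trading pi bonds for two sigma bonds should make the step exothermic in electronic energy. It expected the weak nitrogen-oxygen single bond and the three adjacent substituted ring carbons to reduce the gain.

Here the level is ωB97M-V/def2-TZVP//B3LYP-D3(BJ)/def2-SVP in the gas phase, energies are told in electronic energy and a barrier is measured from the separated molecules, save where something else is named. The calculation gives a barrier of 14.8 kcal/mol above the separated molecules, in electronic energy at ωB97M-V/def2-TZVP//B3LYP-D3(BJ)/def2-SVP in the gas phase. The blind forecast of 17.0 kcal/mol for the barrier in electronic energy above the separated molecules at ωB97M-V/def2-TZVP//B3LYP-D3(BJ)/def2-SVP in the gas phase was 2.2 kcal/mol too high.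

The first correction to this count leaves a barrier of 17.1 kcal/mol above the separated molecules, in electronic energy with zero-point energy at ωB97M-V/def2-TZVP//B3LYP-D3(BJ)/def2-SVP in the gas phase. The next kind of energy brings a barrier of 16.0 kcal/mol above the separated molecules, in enthalpy at ωB97M-V/def2-TZVP//B3LYP-D3(BJ)/def2-SVP in the gas phase. The free energy of activation is the difference in free energy between the saddle point and its starting state, the quantity that fixes the rate constant. Free energy opens with a barrier of 32.2 kcal/mol above the separated molecules, in free energy (harmonic, 1 atm) at ωB97M-V/def2-TZVP//B3LYP-D3(BJ)/def2-SVP in the gas phase. The treatment of low modes then yields a barrier of 31.7 kcal/mol above the separated molecules, in free energy (low modes after Grimme, 1 atm) at ωB97M-V/def2-TZVP//B3LYP-D3(BJ)/def2-SVP in the gas phase. A change of standard state leaves a barrier of 30.3 kcal/mol above the separated molecules, in free energy (harmonic, 1 M) at ωB97M-V/def2-TZVP//B3LYP-D3(BJ)/def2-SVP in the gas phase. With both treatments in place the count arrives at a barrier of 29.8 kcal/mol above the separated molecules, in free energy (low modes after Grimme, 1 M) at ωB97M-V/def2-TZVP//B3LYP-D3(BJ)/def2-SVP in the gas phase.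

The count can also start from the complex that the two partners form. From that minimum the saddle point stands at a barrier of 22.1 kcal/mol above the complex of the two partners, in electronic energy at ωB97M-V/def2-TZVP//B3LYP-D3(BJ)/def2-SVP in the gas phase. The same zero yields a barrier of 26.1 kcal/mol above the complex of the two partners, in free energy (harmonic, 1 M) at ωB97M-V/def2-TZVP//B3LYP-D3(BJ)/def2-SVP in the gas phase. The geometry level supplies the distance between the two zeros. Counted from the complex of the two partners the barrier in electronic energy at B3LYP-D3(BJ)/def2-SVP in the gas phase is 10.8 kcal/mol higher than counted from the separated molecules. One caution: in a basis of this size each partner borrows the other's basis functions once the two are close, which lowers the complex and the transition state by a few kcal/mol against the separated molecules (basis-set superposition).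

The path ends in the isoxazolidine ring. The step has a reaction energy that comes to -25.7 kcal/mol between the minima at the two ends of the path, in electronic energy at ωB97M-V/def2-TZVP//B3LYP-D3(BJ)/def2-SVP in the gas phase. The geometry level gives a reaction energy that comes to -20.5 kcal/mol between the minima at the two ends of the path, in electronic energy at B3LYP-D3(BJ)/def2-SVP in the gas phase. The step also has a reaction energy that comes to -33.1 kcal/mol between the separate, relaxed molecules of the two sides, in electronic energy at ωB97M-V/def2-TZVP//B3LYP-D3(BJ)/def2-SVP in the gas phase. The blind forecast of -25.0 kcal/mol for the reaction energy in electronic energy between the separate, relaxed molecules of the two sides at ωB97M-V/def2-TZVP//B3LYP-D3(BJ)/def2-SVP in the gas phase was 8.1 kcal/mol too high.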